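Start with what sits on the atoms that react. One molecule is `Fc1ccc([C:6]#[N+:7][O-:8])cc1`, a benzene ring with a fluorine on it and, para to that fluorine, a chain of three atoms: C6, N7 and O8. C6 is the end of the chain bonded to the ring, and that aryl ring is its one substituent. N7 stands in the middle with a formal plus charge, O8 stands at the free end with a formal minus charge, and neither carries any other group. The other molecule is `C[C:2]1=[CH:4]C1`, a three-membered carbon ring with one double bond, between C2 and C4. C2 bears a methyl group and C4 bears one hydrogen. The third ring atom is an unlabelled methylene carbon, bonded to both C2 and C4. The two ends of the double bond therefore differ as drawn: one has the methyl group, the other the hydrogen.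

The chain adds across the double bond by both of its ends. The new bond C6-C2 forms between the carbon with the aryl ring and the carbon with the methyl group, and the new bond O8-C4 forms between the oxygen and the carbon with the hydrogen. In the same step, C6-N7 drops to a double bond and C2-C4 drops to a single bond. The whole change is `Fc1ccc([C:6]#[N+:7][O-:8])cc1.C[C:2]1=[CH:4]C1>>C[C@:2]12C[C@H:4]1[O:8][N:7]=[C:6]2c1ccc(F)cc1`.

The product, `C[C@:2]12C[C@H:4]1[O:8][N:7]=[C:6]2c1ccc(F)cc1`, carries no formal charges. It has a five-membered ring of C2, C4, O8, N7 and C6, and that ring shares C2 and C4 with the three-membered ring. The aryl ring, with its fluorine, stays on C6. The methyl group stays on C2, which now has four carbon neighbours. C4 keeps its hydrogen and now holds the oxygen, and the methylene carbon still bridges C2 and C4.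

As drawn, this reaction is a 1,3-dipolar cycloaddition of a nitrile oxide to an alkene; a card of that class is counted over 54 such reactions that we have computed ourselves, each with a path that joins its two ends; all of them pair a nitrile oxide with a cyclopropene. The level is ωB97M-V/def2-TZVP//B3LYP-D3(BJ)/def2-SVP in the gas phase, the energies are electronic, and a barrier counts from the separated molecules. On the card the middle eight tenths of the barriers run from 8.6 kcal/mol to 12.7 kcal/mol, around a median of 9.7 kcal/mol. How far such an estimate carries, the members show: left out in turn and given the median of the others, they are missed by 1.4 kcal/mol on the mean; for 70% of them the estimate lies within two kcal/mol. For this reaction the estimate, the median of the other members, is 9.7 kcal/mol. Its calculated barrier is 11.9 kcal/mol. That lies inside the span of the card's middle eight tenths. The estimate came out 2.2 kcal/mol too low, a miss larger than the card's mean error of 1.4 kcal/mol. At the saddle point, C6-C2 measures 2.26 Å to 2.31 Å in eight of ten of the card's reactions, 2.28 Å by the card's estimate and 2.30 Å in the calculation; O8-C4 measures 2.35 Å to 2.52 Å in eight of ten of the card's reactions, 2.43 Å by the card's estimate and 2.35 Å in the calculation. Judged by how far the bond changes have come, the transition state is early.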